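In `[CH:1]#[N+:9][CH2-:2].c1ccc(CC[C:7]#[CH:6])cc1>>c1ccc(CC[C:7]2=[CH:6][CH2:2][N:9]=[CH:1]2)cc1`, a lone hydrogen sits on each of C1 and C6, two hydrogens sit on C2, and C7 bears a two-carbon chain that ends in a phenyl ring. As drawn, from left to right, this step is a 1,3-dipolar cycloaddition of a nitrile ylide to an alkyne.

What does each molecule bring to the step? The nitrile ylide is a chain of three heavy atoms: C1 is triply bonded to N9, which carries the formal positive charge, and N9 is singly bonded to C2, which carries the formal negative charge. The alkyne has its triple bond between C6 and C7, at the end of the carbon chain.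

Which bonds change? Two bonds form, C1-C7 and C2-C6, one at each end of the three-atom chain. C7-C6 is triple in the alkyne and double in the product, and the link between C1 and N9 is double in the product.

What is new in the product? `[CH:1]1=[N:9][CH2:2][CH:6]=[C:7]1CCc1ccccc1` has a new five-membered ring of N9 and four carbons, and no atom in it bears a formal charge. C2 is now a ring methylene between N9 and C6.

Electronic energies in the gas phase, barriers from the separated molecules; both levels on geometries from B3LYP-D3(BJ)/def2-SVP.

The barrier of this step: 8.3 kcal/mol at M06-2X/def2-TZVP; 8.0 kcal/mol at ωB97M-V/def2-TZVP; the move, -0.3 kcal/mol.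

Among the 143 steps of its class computed alike the median move is -0.4 kcal/mol; between -0.7 kcal/mol and 0.0 kcal/mol lie eight of ten: this step lies inside that span.

A small median move, -0.4 kcal/mol: the allowance is what to mind; for a next step computed alike expect the barrier at ωB97M-V/def2-TZVP within 0.4 kcal/mol of its barrier at M06-2X/def2-TZVP plus the class's median: of the steps counted, eight of ten or more bear that out.

This step's own barriers, 8.3 kcal/mol at M06-2X/def2-TZVP and 8.0 kcal/mol at ωB97M-V/def2-TZVP, differ by 0.3 kcal/mol; adding the median gives 7.9 kcal/mol and leaves 0.1 kcal/mol: within the allowance.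

This step is not among the 143 steps counted.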